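A: On the left of `C[BH-:4](C)[O+:9]=[C:1]1CCC1>>C[B:4](C)[O:9][CH:1]1CCC1`, B4 carries two methyl groups and H4, and it bears a formal negative charge. Its other neighbour is O9, which bears a formal positive charge and is double-bonded to C1. C1 is a ring atom and holds no hydrogen as drawn. The ring has four carbon atoms.

B: Now read the right side.

A: On the right, the former H4 stands on C1, and C1 is joined to O9 by a single bond. O9 is still joined to B4, which keeps both methyl groups. The two formal charges are gone. O9 stands between B4 and C1 on both sides, and that chain of three atoms stays intact.

B: Name the bonds that change as drawn.

A: H4-C1 forms and B4-H4 breaks. C1-O9 drops to a single bond. B4-O9 is drawn single on both sides. As drawn, from left to right, this step is a hydride shift from boron to carbon in the Lewis adduct of a borane and a carbonyl compound.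

B: Then the open points concern the path itself. Give me the conventions for the numbers.

A: For the energies, what follows is electronic energy at B3LYP-D3(BJ)/def2-SVP in the gas phase wherever nothing else is named, with each barrier counted from the minimum at the reactant end of the path. For the bonds, by bond order is meant the Wiberg bond order in the IAO basis.

B: Begin with H4. How far does it stand from C1 and from B4 at the opening of the stretch, and what is the energy there?

A: 1% into the stretch of the path in which the bonds change, the electronic energy at B3LYP-D3(BJ)/def2-SVP in the gas phase stands at 11.1 kcal/mol above the minimum at the reactant end of the path; H4-C1 is 2.12 Å long (bond order 0.04), B4-H4 is 1.23 Å long (0.88).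

B: C1 is the carbon that takes H4, and B4 is the atom that gives it up. Where does the transition state lie?

A: The transition state comes at 16% of the stretch of the path in which the bonds change.

B: How high does it stand?

A: The calculation gives a barrier of 12.4 kcal/mol in electronic energy above the minimum at the reactant end of the path at B3LYP-D3(BJ)/def2-SVP in the gas phase. A second level gives a barrier of 11.5 kcal/mol in electronic energy above the minimum at the reactant end of the path at ωB97M-V/def2-TZVP//B3LYP-D3(BJ)/def2-SVP in the gas phase.

B: How far have H4-C1 and B4-H4 changed at that point, taken as a pair?

A: The two forming and breaking bonds have made 14% of their change in bond order at the transition state, on average: by that measure (under 40% early, over 60% late) it is early; where it lies on the way, in per cent of the stretch, is another measure. The path runs in one stage.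

B: Look at H4 again, now between C1 and B4 at the midpoint of the stretch. What do the two bonds show there?

A: 50% into the stretch of the path in which the bonds change, the electronic energy at B3LYP-D3(BJ)/def2-SVP in the gas phase stands at 2.9 kcal/mol below the minimum at the reactant end of the path; H4-C1 is 1.22 Å long (bond order 0.61), B4-H4 is 1.48 Å long (0.26). The point at 50% of that stretch is not the path's end: its energy stands 37.8 kcal/mol above the minimum at the product end of the path. The step has a reaction energy of -40.7 kcal/mol in electronic energy between the minima at the two ends of the path at B3LYP-D3(BJ)/def2-SVP in the gas phase.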